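`CC(=O)c1ccc([C@@H:9]([C:7]#[CH:1])[O:2][CH:5]=[CH2:8])cc1`

The ring in which the bonds change has six atoms: C1, C7, C9, O2, C5 and C8. The reaction as drawn is `CC(=O)c1ccc([C@@H:9]([C:7]#[CH:1])[O:2][CH:5]=[CH2:8])cc1>>CC(=O)c1ccc([CH:9]=[C:7]=[CH:1][CH2:8][CH:5]=[O:2])cc1`.

On the left, C9 carries a hydrogen, O2, C7 and a benzene ring with an acetyl group at the para position. C7 and C1 are the two carbons of a terminal triple bond. O2 links C9 to a vinyl group, in which C5 is bonded to O2 and C8 is the methylene end. On the right, C9, C7 and C1 form a chain of two double bonds, and C1 carries C8, which leads through C5 to an aldehyde whose oxygen is O2. The benzene ring and the acetyl group are drawn alike on both sides.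

The step drawn here, read from left to right, is a propargyl Claisen-type [3,3]-sigmatropic rearrangement to an allene. In the computed transition state, the group on the carbon losing its bond to oxygen is pseudo-axial: seen along the breaking bond, it lies nearer than that carbon's hydrogen to the carbon beyond the oxygen; the pseudo-equatorial arrangement was not computed, so this barrier is that of the pseudo-axial arrangement alone and is not shown to be the reaction's lowest.

Reading the two drawings atom by atom, C8-C1 forms and O2-C9 breaks. C5-O2 rises to a double bond, C9-C7 rises to a double bond and C8-C5 drops to a single bond. C7-C1 is drawn triple on the left and double on the right. The drawings leave open where the transition state stands, how high it stands and in what order the bonds change.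

Two conventions serve for all that comes next. Unless something else is named, barriers are counted from the minimum at the reactant end of the path and given in electronic energy, in the gas phase, at B3LYP-D3(BJ)/def2-SVP. For the bonds, by bond order is meant the Wiberg bond order in the IAO basis.

Where does the transition state lie? The transition state is reached at 39% of the stretch of the path in which the bonds change. At that place the atoms to look at are C8 and C1, and O2 and C9. 39% into the stretch of the path in which the bonds change, the electronic energy at B3LYP-D3(BJ)/def2-SVP in the gas phase stands at 22.8 kcal/mol above the minimum at the reactant end of the path; C8-C1 is 2.44 Å long (bond order 0.23), O2-C9 is 1.89 Å long (0.44).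

How far have the two bonds come at the transition state? At the transition state the two forming and breaking bonds stand, on average, at 38% of their change in bond order; under 40% counts as early and over 60% as late, so it is early; the per cent of the stretch measures something else, the place on the way.

How high is the barrier? The climb comes out as a 22.8 kcal/mol barrier at B3LYP-D3(BJ)/def2-SVP in the gas phase, in electronic energy, above the minimum at the reactant end of the path. Beside it stands a 29.6 kcal/mol barrier at ωB97M-V/def2-TZVP//B3LYP-D3(BJ)/def2-SVP in the gas phase, in electronic energy, above the minimum at the reactant end of the path.

Do the two bonds change together or one after the other? Along the path C8-C1 lags behind O2-C9. In the calculation, O2-C9 reaches half of its change at 37% of the stretch of the path in which the bonds change, and C8-C1 reaches half of its change at 60% of that stretch. The path has a single stage.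

Then turn once more to C8-C1 and O2-C9. 96% into the stretch of the path in which the bonds change, the electronic energy at B3LYP-D3(BJ)/def2-SVP in the gas phase stands at 11.9 kcal/mol below the minimum at the reactant end of the path; C8-C1 is 1.63 Å long (bond order 0.91), O2-C9 is 2.36 Å long (0.04).

The path goes on beyond the point at 96% of that stretch: the energy there is still 17.6 kcal/mol above the minimum at the product end of the path. The calculation gives a -29.5 kcal/mol reaction energy at B3LYP-D3(BJ)/def2-SVP in the gas phase, in electronic energy, between the minima at the two ends of the path.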